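`C[C:8](=[C:3]=[NH:4])[CH:6]=[NH:5]`

Look at the two structures with me, and begin where the forecaster began. The forecaster pictured a ring closure joined to a hydrogen shift. It reasoned that N5 could bond to N4 only if N4 gave up H4. It thought that C3 would be the natural receiver of that hydrogen.

Now read the drawings yourself. The reactant is `C[C:8](=[C:3]=[NH:4])[CH:6]=[NH:5]` and the product is `C[c:8]1[cH:3][n:4][nH:5][cH:6]1`. What must change between them? N4-H4 breaks. C3-H4 forms. N5-N4 forms, and with that new bond a ring of five atoms is closed in the product. The methyl group on C8 stands there in both drawings. The reacting atoms at the transition state form a ring of six atoms.

How did the forecaster get from there to its guesses? The forecaster argued that the difficulty would be geometric. It reasoned that H4 would have to swing across while N5 and N4 came within bonding distance, and it thought that a cumulated chain would bend only at a cost. The forecaster concluded that the barrier should be appreciable in spite of the energy that it expected the step to release. The forecaster assumed that the hydrogen shift and the ring closure would happen together, so that neither partial bond should be much advanced. It expected the N5-N4 distance to lie between a nonbonded contact and the ring bond. It expected H4 to stand nearer to C3 than a mere contact, but beyond a normal bond of carbon to hydrogen. The forecaster judged that the transition state would be central.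

Now to the calculation, geometry before anything else. Where does H4 stand at the saddle point? The calculation gives N4-H4 at 1.42 Å and C3-H4 at 1.19 Å and N5-N4 at 2.50 Å at the transition state. For scale, you can set beside this N4-H4 measuring 1.02 Å in the reactant as the data set optimised it. On the other side the calculation gives C3-H4 measuring 1.08 Å in the product as the data set optimised it and N5-N4 measuring 1.33 Å. The saddle point has a single imaginary frequency of 852i cm-1.

Lengths are one way of looking at it; bond orders are another, and you need to know what they mean here: the charges are IAO charges and the bond orders are of Wiberg's kind, in the IAO basis, at B3LYP-D3(BJ)/def2-SVP on the data set's geometries. How far has each of the three bonds come? For the two bonds to hydrogen: N4-H4 stands at 69% of its change in bond order at the transition state, and C3-H4 stands at 61% of its change in bond order. For the bond between the two nitrogen atoms: N5-N4 stands at 17% of its change in bond order. Set against the two bonds to hydrogen: at the transition state, N5-N4 is less advanced than N4-H4, and at the transition state, N5-N4 is less advanced than C3-H4. Among the two forming bonds, the bond order of N5-N4 at the transition state, 0.23, is smaller than that of C3-H4, 0.58. The forecaster's guess that the hydrogen shift and the ring closure would advance together does not hold: the shift runs ahead. Over all three, the three forming and breaking bonds have made 49% of their change in bond order on average at the transition state.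

What about the charges? On the nitrogen that gives up the hydrogen, the calculation gives N4 with a charge of -0.35 e in the reactant as the data set optimised it and N4 with a charge of -0.17 e at the transition state. On the other nitrogen it gives N5 with a charge of -0.45 e in the reactant as the data set optimised it and N5 with a charge of -0.47 e at the transition state.

Now you can ask how high the saddle point lies, and a convention is needed for that: energies are given in electronic energy with zero-point energy at ωB97X-D3/def2-TZVP in the gas phase, unless something else is named, and a barrier is counted from the reactant as the data set optimised it. The data set of Grambow, Pattanaik and Green gives the geometries and the energies at ωB97X-D3/def2-TZVP; ours, on these geometries, are the bond orders, the charges and any energy named at B3LYP-D3(BJ)/def2-SVP; for the saddle point the set checked that the motion of the imaginary mode fits the bonds that change, and it reports no path followed down from it. The data set lists this step in the opposite direction: the side told here as the reactant is the one that it lists as the product, and the barrier told here is counted from the data set's own energies of the saddle point and of that side. For the climb the calculation gives a barrier of 62.0 kcal/mol in electronic energy with zero-point energy at ωB97X-D3/def2-TZVP in the gas phase (above the reactant as the data set optimised it). Between the two sides it gives a reaction energy in electronic energy with zero-point energy at ωB97X-D3/def2-TZVP in the gas phase (between the two sides as the data set optimised them) that comes to -27.6 kcal/mol. For the way back it gives an 89.6 kcal/mol reverse barrier in electronic energy with zero-point energy at ωB97X-D3/def2-TZVP in the gas phase (above the product as the data set optimised it).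

That leaves the verdicts, item by item. On the height: the blind forecast of 33.0 kcal/mol for the barrier in electronic energy with zero-point energy at ωB97X-D3/def2-TZVP in the gas phase (above the reactant as the data set optimised it) lies 29.0 kcal/mol under the calculated value. On the new bond to hydrogen: the blind forecast of 1.45 Å for C3-H4 at the transition state is 0.26 Å longer than the calculated value. On the ring-closing bond: the forecast of 1.85 Å for N5-N4 is 0.65 Å shorter than the calculated value. On the look of the saddle point: the blind forecast that the transition state would be central holds: the saddle point is central.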